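The five-membered ring `CO[c:4]1[cH:6][cH:7]o[cH:3]1` carries a methoxy group on C4. Its neighbour C3 stands between C4 and the ring oxygen, and C7 is the other carbon bonded to that oxygen. The aldehyde `CCOC[CH:9]=[O:2]` has an ethoxymethyl chain on its carbonyl carbon C9, with O2 as the carbonyl oxygen.

What do these two molecules make of each other? The drawing answers with `CO[c:4]1[cH:6][cH:7]o[cH:3]1.CCOC[CH:9]=[O:2]>>CCOC[C@@H:9]1[C@H:3]2O[C@H:7]([CH:6]=[C:4]2OC)[O:2]1`. The step drawn here, read from left to right, is a hetero-Diels-Alder reaction of a diene with a heterodienophile. Two bonds form, C3-C9 and C7-O2, and a bridged bicycle results with the former ring oxygen as the one-atom bridge. C4-C6 rises to a double bond, which carries the methoxy group. C3-C4, C6-C7 and C9-O2 each drop to a single bond.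

How costly should this be? The forecaster reasoned that the ring would give up its special stabilization and that the strong carbonyl pi bond would have to go. It reasoned that the methoxy group would lower the barrier only somewhat. The forecaster judged the step harder than an ordinary all-carbon cycloaddition. It expected the two new sigma bonds to be weighed against those losses and against the cost of the bridged frame in the reaction energy.

Unless the sentence names something else, read every energy as electronic energy at ωB97M-V/def2-TZVP on geometries from B3LYP-D3(BJ)/def2-SVP in the gas phase and every barrier as measured from the separated molecules. On that footing the calculation finds a barrier of 17.9 kcal/mol above the separated molecules, in electronic energy at ωB97M-V/def2-TZVP//B3LYP-D3(BJ)/def2-SVP in the gas phase. The blind forecast of 26.0 kcal/mol for the barrier in electronic energy above the separated molecules at ωB97M-V/def2-TZVP//B3LYP-D3(BJ)/def2-SVP in the gas phase turned out 8.1 kcal/mol too high.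

From where is this counted? The two partners also have a complex at the reactant end of the path, a zero of its own. Starting from that minimum, the calculation has a barrier of 23.4 kcal/mol above the complex of the two partners, in electronic energy at ωB97M-V/def2-TZVP//B3LYP-D3(BJ)/def2-SVP in the gas phase. Counted from the complex of the two partners the barrier in electronic energy at B3LYP-D3(BJ)/def2-SVP in the gas phase is 8.7 kcal/mol higher than counted from the separated molecules. The depth of the complex is no sharp number here: in a double-zeta basis close partners borrow each other's basis functions, and that lowers both the complex and the transition state by a few kcal/mol against the separated molecules.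

What happens when the structures stay fixed and the level changes? Level after level on the same structures (the saddle point and the minima on both sides, from B3LYP-D3(BJ)/def2-SVP), the barrier in electronic energy above the separated molecules in the gas phase reads 14.6 kcal/mol at B3LYP-D3(BJ)/def2-SVP, 22.0 kcal/mol at B3LYP/6-31G(d), 17.4 kcal/mol at M06-2X/6-311+G(d,p), 20.2 kcal/mol at ωB97X-D/def2-TZVP and 17.9 kcal/mol at ωB97M-V/def2-TZVP. Against the geometry's own level, from B3LYP-D3(BJ)/def2-SVP to B3LYP/6-31G(d)//B3LYP-D3(BJ)/def2-SVP the barrier, counted from the separated molecules, rises by 7.4 kcal/mol; both barriers are in electronic energy in the gas phase. Next in that comparison, from B3LYP-D3(BJ)/def2-SVP to M06-2X/6-311+G(d,p)//B3LYP-D3(BJ)/def2-SVP the barrier, counted from the separated molecules, rises by 2.8 kcal/mol; both barriers are in electronic energy in the gas phase. Then, from B3LYP-D3(BJ)/def2-SVP to ωB97X-D/def2-TZVP//B3LYP-D3(BJ)/def2-SVP the barrier, counted from the separated molecules, rises by 5.6 kcal/mol; both barriers are in electronic energy in the gas phase.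

The surrounding medium comes last. At B3LYP-D3(BJ)/def2-SVP, in electronic energy, a conductor-like polarizable continuum model of acetonitrile in place of the gas phase moves the barrier, counted from the separated molecules, by 0.0 kcal/mol: the two values count as about the same. With the other model, at B3LYP-D3(BJ)/def2-SVP, in electronic energy, the SMD (solvation model based on density) continuum model of acetonitrile in place of the gas phase moves the barrier, counted from the separated molecules, by 0.2 kcal/mol: the two values count as about the same. Turning to the second solvent, at B3LYP-D3(BJ)/def2-SVP, in electronic energy, a conductor-like polarizable continuum model of toluene in place of the gas phase moves the barrier, counted from the separated molecules, by 0.0 kcal/mol: the two values count as about the same. And with its other model, at B3LYP-D3(BJ)/def2-SVP, in electronic energy, the SMD (solvation model based on density) continuum model of toluene in place of the gas phase moves the barrier, counted from the separated molecules, by 0.2 kcal/mol: the two values count as about the same.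

Where does the step lead? It ends with a -5.1 kcal/mol reaction energy between the separate, relaxed molecules of the two sides, in electronic energy at ωB97M-V/def2-TZVP//B3LYP-D3(BJ)/def2-SVP in the gas phase. The blind forecast of -6.0 kcal/mol for the reaction energy in electronic energy between the separate, relaxed molecules of the two sides at ωB97M-V/def2-TZVP//B3LYP-D3(BJ)/def2-SVP in the gas phase turned out 0.9 kcal/mol too low, which counts as a hit. The path itself has a 2.0 kcal/mol reaction energy between the minima at the two ends of the path, in electronic energy at ωB97M-V/def2-TZVP//B3LYP-D3(BJ)/def2-SVP in the gas phase. The same path carries a 7.9 kcal/mol reaction energy between the minima at the two ends of the path, in electronic energy at B3LYP-D3(BJ)/def2-SVP in the gas phase.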